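The ring of atoms in which the bonds change belongs to the saddle point of this step: `CS/[CH:4]=[CH:3]/[O:7][CH2:9][CH:5]=[CH2:8]>>CS[C@@H:4]([CH2:8][CH:5]=[CH2:9])[CH:3]=[O:7]`. At that saddle point the reacting atoms C4, C3, O7, C9, C5 and C8 form a ring of six atoms, and its shape is a boat.

Which of these atoms are joined in the reactant? O7 links two carbon fragments. On one side it carries C3, which is double-bonded to C4, and C4 bears the methylsulfanyl group. On the other side it carries the methylene carbon C9, which is joined to C5, and C5 is double-bonded to the terminal methylene carbon C8. The reactant is an open chain with C4 and C8 at the ends of this stretch, and those two atoms share no bond.

Which bonds must change to reach the product? C4-C8 forms and joins the two ends of the stretch. O7-C9 breaks, so the three-carbon fragment leaves the oxygen and is attached to C4 through its other end. C3-O7 rises to a double bond, and C4-C3 drops to a single bond. C5-C8 drops to a single bond, and C9-C5 rises to a double bond. The step is a Claisen rearrangement.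

What does the product hold? C3 and O7 are now an aldehyde group. C4 carries that group, the sulfur, a hydrogen and C8, so it is a stereocentre in the drawn product. The bond from C4 to sulfur is drawn the same on both sides. The new allyl group has its double bond between C5 and C9.

How high is this saddle point?

Each number in a solvent rests on single points at the gas-phase geometries, in electronic energy at B3LYP-D3(BJ)/def2-SVP, and is set against the gas phase; the barrier is counted from the minimum at the reactant end of the path; up to 0.5 kcal/mol counts as about the same. For this step the calculation finds a barrier of 28.5 kcal/mol in the gas phase.

In acetonitrile the conductor-like model lowers the barrier by 1.2 kcal/mol and SMD lowers it by 1.0 kcal/mol. In toluene the conductor-like model lowers the barrier by 0.6 kcal/mol and SMD lowers it by 0.8 kcal/mol. Acetonitrile leaves the barrier 0.6 kcal/mol below where toluene leaves it, both in the conductor-like model.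

The charges are IAO charges. The labelled atoms are C4, C3, O7, C9, C5 and C8 as drawn, and at them C4-C8 forms, O7-C9 breaks, C3-O7 rises to a double bond, C9-C5 rises to a double bond, C4-C3 drops to a single bond and C5-C8 drops to a single bond. The labelled atoms bear 0.24 e more charge, whatever its sign, at the transition state than at the reactant end of the path. Of every 100 steps computed alike whose labelled atoms bear over 0.10 e more charge, signs aside, at the transition state, acetonitrile in the conductor-like model lowers the barrier in 64, leaves it about the same in 20 and raises it in 16: this step is one of the 64 with the lower barrier; in SMD acetonitrile lowers this step's barrier.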